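Start with what the drawing can vouch for, and take nothing else on trust. At the reactant end of the path stand two separate molecules, and the step as written is `C[C:2]#[N+:3][S-:6].CN(C)C(=O)[C:5]#[N:4]>>CN(C)C(=O)[c:5]1[s:6][n:3][c:2](C)[n:4]1`. As drawn, from left to right, this step is a 1,3-dipolar cycloaddition of a nitrile sulfide to a nitrile.

Check the atoms one by one. One molecule, `C[C:2]#[N+:3][S-:6]`, is a short chain: C2 carries a methyl group and is triple-bonded to N3, N3 carries the positive charge, and S6 at the far end carries the negative charge. The other molecule, `CN(C)C(=O)[C:5]#[N:4]`, has C5 triple-bonded to N4, and C5 also carries the carbonyl carbon of the dimethylamide group. The product as drawn, `CN(C)C(=O)[c:5]1[s:6][n:3][c:2](C)[n:4]1`, holds a five-membered ring. Walk round that ring and the atoms come as S6, N3, C2, N4, C5, so the drawing demands two new bonds: C2-N4 forms and S6-C5 forms. N3 stays bonded to both C2 and S6. C2-N3 and N4-C5 are drawn as triple bonds at the reactant end and as ring bonds in the product.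

A sceptic wants the terms fixed next. The bond orders are of Wiberg's kind, in the IAO basis. The drawing leaves several things open: where does the transition state lie, how high does it stand, and how much of the change in bond order has been made there? What follows is electronic energy at B3LYP-D3(BJ)/def2-SVP in the gas phase wherever nothing else is named, with each barrier counted from the complex of the two partners.

How far apart do C2 and N4 stand, and S6 and C5, near the start of the stretch? 3% into the stretch of the path in which the bonds change, the electronic energy at B3LYP-D3(BJ)/def2-SVP in the gas phase stands at 8.2 kcal/mol above the complex of the two partners; C2-N4 is 2.44 Å long (bond order 0.06), S6-C5 is 2.90 Å long (0.08).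

So where does the transition state lie? The transition state lies at 32% of the stretch of the path in which the bonds change.

And how high does it stand? The calculation gives a 13.6 kcal/mol barrier in electronic energy above the complex of the two partners at B3LYP-D3(BJ)/def2-SVP in the gas phase. Beside it stands a 15.4 kcal/mol barrier in electronic energy above the complex of the two partners at ωB97M-V/def2-TZVP//B3LYP-D3(BJ)/def2-SVP in the gas phase.

How much of their change in bond order have the two forming bonds made at that point? The two forming bonds have made 23% of their change in bond order at the transition state, on average: by that measure (under 40% early, over 60% late) it is early; where it lies on the way, in per cent of the stretch, is another measure. The path has a single stage.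

Now the far side of the transition state: how long are C2-N4 and S6-C5 there, and what are their bond orders? 74% into the stretch of the path in which the bonds change, the electronic energy at B3LYP-D3(BJ)/def2-SVP in the gas phase stands at 13.7 kcal/mol below the complex of the two partners; C2-N4 is 1.46 Å long (bond order 1.04), S6-C5 is 2.21 Å long (0.77). At 74% of that stretch the path is not yet at its end: the energy there lies 28.5 kcal/mol above the minimum at the product end of the path. The step comes with a -42.2 kcal/mol reaction energy in electronic energy between the minima at the two ends of the path at B3LYP-D3(BJ)/def2-SVP in the gas phase.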